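A: How high is the barrier to this step: `c1c(cn2c(c1)nc(c2)C(N(c1[c:7]con1)C[CH:9]=[CH2:4])=O)-c1ccccn1>>c1(-c2cn3cc(nc3cc2)C(N2c3[c:7](con3)[C@@H:9](C2)[CH2:4])=O)ncccc1`?

B: Take the bonds to begin with. What changes between the two sides?

A: One bond forms, C9-C7. C7 is the radical carbon of the ring that holds the adjacent nitrogen and oxygen, and C9 is the inner carbon of the allyl group. C4-C9 falls to a single bond, and the product carries its radical centre on the methylene carbon C4.

B: What sits next to the reacting atoms?

A: C9 carries the methylene group bonded to the amide nitrogen. That nitrogen also holds the ring carbon next to C7, so the new bond closes a ring. As drawn, the step is a closure of a five-membered ring by an aryl radical at an allyl group.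

B: Two questions, then. How far apart are C9 and C7 in the transition structure, and how long is C4-C9 there?

A: The optimised transition state has a C9-C7 distance of 2.24 Å in the transition structure and C4-C9 at 1.35 Å in the transition state.

B: And on the two sides of the step?

A: For the alkene bond there is C4-C9 at 1.32 Å at the start of the path, and then C4-C9 at 1.48 Å at the product end. The new bond stands as C9-C7 at 1.51 Å at the product end of the path.

B: That leaves my colleague's opening question. How high?

A: For the energies, the scale is gas-phase free energy (Grimme's treatment of low modes, at 298 K and 1 atm), from the reactant-side minimum. The source of both geometries and energies is a neural network potential, OrbMol v2. The computation finds a barrier that comes to 4.2 kcal/mol. One initial conformer underlies the barrier.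

B: And where does the step end?

A: The ring closure has a reaction energy that comes to -32.5 kcal/mol from the first minimum to the last. The potential stands in for ωB97M-V/def2-TZVPD.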